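The forecaster saw the structures, the bonds that change, the level and the medium, and it saw no number of the calculation. The reaction as drawn is `Br[C:3]([CH:6]=[CH2:4])=[CH2:8].CN(C)C(=O)C[CH:2]=[O:9]>>CN(C)C(=O)C[C@@H:2]1[CH2:8][C:3](Br)=[CH:6][CH2:4][O:9]1`.

As drawn, from left to right, this step is a hetero-Diels-Alder reaction of a diene with a heterodienophile.

Partner A is `[CH2:4]=[CH:6][C:3](=[CH2:8])Br`, which bears C3, C4, C6 and C8, and partner B is `CN(C)C(=O)C[CH:2]=[O:9]`, which bears C2 and O9.

Which atoms have to meet? Read from the structures, C8 and C4 are the two ends of the diene, C2 is the aldehyde carbon and O9 is its oxygen. Two bonds form, C8-C2 and C4-O9, and a six-membered ring closes through O9. In the drawn product C3-C6 rises to a double bond, while C8-C3, C6-C4 and C2-O9 each drop to a single bond. Bromine stays on C3, and the dimethylamide group stays on the chain at C2.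

What should the two forming bonds look like at the transition state? The forecaster reasoned that the amide carbonyl one methylene away from the aldehyde would withdraw electron density and make C2 a good electrophile. It expected O9 to be a poor nucleophile toward C4. The forecaster thought the bromine on C3 would leave C8 with the larger nucleophilic coefficient. Both effects should push the same way. From that the forecaster expected C8-C2 to be the shorter distance and C4-O9 to be distinctly longer.

How high a barrier, and what sort of transition state, should a reader picture from the drawing alone? The forecaster judged that the step would not be fast with no acid to activate the carbonyl. It reasoned that bond formation would be only partly developed at the transition state. The forecaster concluded that the transition state would be central.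

What does the calculation hold at the saddle point? It is an endo transition state, and the reacting atoms form a ring of six atoms. The path runs in one stage, and the transition state carries a single imaginary frequency of 572i cm-1. C8-C2 makes up 69% of the stretching of the two forming bonds in the imaginary mode, and C4-O9 makes up 31% of the stretching of the two forming bonds in the imaginary mode.

How long are the forming bonds? The finished ring has C8-C2 measuring 1.54 Å at the product end of the path and C4-O9 measuring 1.41 Å. The optimised saddle point has C8-C2 measuring 2.01 Å at the transition state. The forecast of 2.08 Å for C8-C2 turned out 0.07 Å too long, which counts as a hit. The same structure has C4-O9 measuring 2.07 Å. The forecast of 2.40 Å for C4-O9 turned out 0.33 Å too long.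

How far has the bonding changed at that point? Bond orders are Wiberg bond orders in the IAO basis, at B3LYP-D3(BJ)/def2-SVP. The two forming bonds appear as C8-C2 with a bond order of 0.48 at the transition state and C4-O9 with a bond order of 0.34. The carbon frame of partner A shows C3-C6 with a bond order of 1.38, C8-C3 with a bond order of 1.39 and C6-C4 with a bond order of 1.50. The aldehyde group of partner B shows C2-O9 with a bond order of 1.42. C8-C2 has covered 49% of the way to its product bond order, and C4-O9 has covered 34% of the way to its product bond order. The two forming bonds have made 41% of their change in bond order on average. The blind forecast that the transition state would be central holds: the transition state is central.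

Where do the two partners stand in energy, and what does the whole step release? Unless the sentence names something else, read every energy as electronic energy at ωB97M-V/def2-TZVP on geometries from B3LYP-D3(BJ)/def2-SVP in the gas phase and every barrier as measured from the separated molecules. For the frontier orbitals, the gap from the HOMO of partner A to the LUMO of partner B at B3LYP-D3(BJ)/def2-SVP, 5.5 eV, and the gap from the HOMO of partner B to the LUMO of partner A at B3LYP-D3(BJ)/def2-SVP, 5.5 eV, are about the same. For the step as a whole the calculation gives a -30.2 kcal/mol reaction energy in electronic energy between the separate, relaxed molecules of the two sides at ωB97M-V/def2-TZVP//B3LYP-D3(BJ)/def2-SVP in the gas phase.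

How high is the barrier? Taking the saddle point apart into its contributions, the 25.7 kcal/mol of electronic energy to distort partner A, the 14.0 kcal/mol of electronic energy to distort partner B and the electronic interaction energy of -21.6 kcal/mol between them add up to the barrier of 18.1 kcal/mol in electronic energy above the separated molecules at B3LYP-D3(BJ)/def2-SVP in the gas phase. The final figure for the climb is a 23.8 kcal/mol barrier in electronic energy above the separated molecules at ωB97M-V/def2-TZVP//B3LYP-D3(BJ)/def2-SVP in the gas phase. The blind forecast of 24.0 kcal/mol for the barrier in electronic energy above the separated molecules at ωB97M-V/def2-TZVP//B3LYP-D3(BJ)/def2-SVP in the gas phase turned out 0.2 kcal/mol too high, which counts as a hit.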